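What separates the two computed barriers of this step, and what do I allow on a next step of its class?

Start with the drawing and the groups on the reacting atoms: `CC(C)[N+:3]([B-:1](Cl)(Cl)[CH2:2][CH:8]=[CH2:6])=[CH2:7]>>CC(C)[N:3]([B:1](Cl)Cl)[CH2:7][CH2:6][CH:8]=[CH2:2]`. As drawn, from left to right, this step is a transfer of the allyl group from boron to the imine carbon within the adduct of an allylborane with an imine, over a ring of six, giving an aminoborane.

In the reactant, B1 carries two chlorine atoms, N3 and the allyl chain, which is attached through its methylene end C2, and B1 bears the formal negative charge. N3 bears the formal positive charge and an isopropyl group, and it is double-bonded to the methylene carbon C7. The allyl chain runs from C2 through the methine carbon C8 to the terminal methylene carbon C6, with its double bond between C8 and C6. Two bonds are drawn as made or lost: C6-C7 forms and C2-B1 breaks. In the same step, C8-C2 rises to a double bond, C6-C8 drops to a single bond and N3-C7 drops to a single bond. At the saddle point the reacting atoms form a ring of six atoms in a boat shape. New in the product is the butenyl chain on N3, joined through C7 and ending in a terminal double bond at C2; B1 and N3 carry no formal charge.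

Geometries from B3LYP-D3(BJ)/def2-SVP; on them electronic energies in the gas phase, barriers from the reactant at its lowest located minimum. From B3LYP-D3(BJ)/def2-SVP to B3LYP-D3(BJ)/def2-TZVP this step's barrier goes from 15.5 kcal/mol to 17.2 kcal/mol: by +1.7 kcal/mol. The moves of 192 steps computed alike in its class have the median +1.4 kcal/mol; eight of ten of those steps lie between +1.0 kcal/mol and +1.9 kcal/mol: this step lies inside that span. The B3LYP-D3(BJ)/def2-TZVP barrier of a next step computed alike is estimated from its B3LYP-D3(BJ)/def2-SVP barrier by adding the class's median, and 0.5 kcal/mol is the allowance: it held in eight of ten or more of these steps. Left as they are, this step's two barriers are 1.7 kcal/mol apart; counting the median in, the sum is 16.9 kcal/mol, the distance 0.3 kcal/mol: within the allowance. This step is one of the 192 steps counted.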